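`C[CH:2]([OH:6])[CH:4]=[C:8]=N`

Student: If a paper quotes one barrier for this hydroxyl shift, how far does that number depend on the level at which it was evaluated?

Tutor: Begin with the ring of atoms in which the bonds change. At the saddle point the reacting atoms C2, C4, C8 and O6 form a ring of four atoms. The whole step is `C[CH:2]([OH:6])[CH:4]=[C:8]=N>>[H]/N=[C:8]([OH:6])/[CH:4]=[CH:2]/C`. In the reactant `C[CH:2]([OH:6])[CH:4]=[C:8]=N` the hydroxyl oxygen O6 sits on C2, the carbon that also carries the methyl group. C2 is joined to C4, and C4 is joined by a double bond to C8, which is in turn doubly bonded to nitrogen. In the product `[H]/N=[C:8]([OH:6])/[CH:4]=[CH:2]/C` the hydroxyl group stands on C8. So O6-C8 forms and C2-O6 breaks. Along the carbon chain, C4-C8 drops to a single bond, and C2-C4 rises to a double bond. The oxygen keeps its hydrogen throughout, and the nitrogen keeps its double bond to C8.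

Now to the energies, and a word on how they were obtained. The saddle point and the minima on both sides of it were optimised at B3LYP-D3(BJ)/def2-SVP, and every other level is a single point on those same structures. As for the convention, energies are given in electronic energy at B3LYP-D3(BJ)/def2-SVP in the gas phase, unless something else is named, and a barrier is counted from the minimum at the reactant end of the path.

That leaves several things open. How high is the barrier at the geometry's own level? What does each of the other levels give for it? What does the dispersion term contribute? And how does each level see the energy of the whole step?

Taking the barriers one level after another, the barrier in electronic energy above the minimum at the reactant end of the path in the gas phase, always with the saddle point and the minima on both sides as optimised at B3LYP-D3(BJ)/def2-SVP, comes to 51.7 kcal/mol at B3LYP-D3(BJ)/def2-SVP, 52.0 kcal/mol at B3LYP/def2-SVP, 58.9 kcal/mol at M06-2X/def2-TZVP and 54.2 kcal/mol at ωB97M-V/def2-TZVP.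

The reaction energies come next, in the same order of levels. At the geometry's own level the step has a -22.0 kcal/mol reaction energy in electronic energy between the minima at the two ends of the path at B3LYP-D3(BJ)/def2-SVP in the gas phase. With the dispersion term left out it has a -22.0 kcal/mol reaction energy in electronic energy between the minima at the two ends of the path at B3LYP/def2-SVP//B3LYP-D3(BJ)/def2-SVP in the gas phase. The next single point yields a -19.7 kcal/mol reaction energy in electronic energy between the minima at the two ends of the path at M06-2X/def2-TZVP//B3LYP-D3(BJ)/def2-SVP in the gas phase. The remaining one yields a -20.5 kcal/mol reaction energy in electronic energy between the minima at the two ends of the path at ωB97M-V/def2-TZVP//B3LYP-D3(BJ)/def2-SVP in the gas phase.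

Now your question proper, the shifts in the barrier against the geometry's own level. On the dispersion term, at B3LYP-D3(BJ)/def2-SVP, in electronic energy, the D3(BJ) dispersion term moves the barrier, counted from the minimum at the reactant end of the path, by 0.3 kcal/mol, which counts as about the same. For the next level, in electronic energy in the gas phase, the change from B3LYP-D3(BJ)/def2-SVP to M06-2X/def2-TZVP//B3LYP-D3(BJ)/def2-SVP raises the barrier, counted from the minimum at the reactant end of the path, by 7.2 kcal/mol. And for the remaining one, in electronic energy in the gas phase, the change from B3LYP-D3(BJ)/def2-SVP to ωB97M-V/def2-TZVP//B3LYP-D3(BJ)/def2-SVP raises the barrier, counted from the minimum at the reactant end of the path, by 2.6 kcal/mol.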